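The bonds that have to be made and broken stand in the labelled reaction: `C[C@:5](c1ccoc1)([CH2:3][CH:9]=[CH2:2])[CH:1]=[CH2:4]>>C/[C:5](c1ccoc1)=[CH:1]/[CH2:4][CH2:2][CH:9]=[CH2:3]`. As drawn, from left to right, this step is a Cope rearrangement. C2-C4 forms and C3-C5 breaks. Both C2 and C4 are terminal methylene carbons of the reactant, so the new bond joins the two ends of a chain of six carbons running C4, C1, C5, C3, C9, C2. That reactant is an open-chain diene built around C5, a quaternary stereocentre. C5 carries four groups: a methyl group, a furan ring, a vinyl group through C1, and an allyl group through its methylene carbon C3. The furan ring has five atoms, four carbons and one oxygen, and it is joined to C5 through a ring carbon with no bond to that oxygen. The methyl group and the furan ring stay on C5 throughout, and no bond in the furan ring changes. C1-C4 and C2-C9 are the double bonds of the reactant, and each drops to a single bond. C5-C1 and C9-C3 are single bonds there, and each rises to a double bond. At the saddle point the six reacting atoms form a ring, in a chair. The product is again an open-chain diene, now with a methylene pair, C4 and C2, linked by the new bond. C5 now bears the methyl group and the furan ring on its double bond to C1 and is no stereocentre any more; across that double bond the methyl group and C4 stand trans as drawn. C3 is now a terminal methylene carbon on C9. Both barriers are electronic energies in the gas phase, counted from the reactant at its lowest located minimum, on geometries from B3LYP-D3(BJ)/def2-SVP. 30.2 kcal/mol at B3LYP-D3(BJ)/def2-SVP, 30.2 kcal/mol at B3LYP-D3(BJ)/def2-TZVP: this step's barrier moves by 0.0 kcal/mol between the two. The class's own record, 506 steps computed alike: a median move of -0.3 kcal/mol, eight of ten from -1.0 kcal/mol to +0.7 kcal/mol: this step lies inside that span. Between B3LYP-D3(BJ)/def2-SVP and B3LYP-D3(BJ)/def2-TZVP the class's median move is small, -0.3 kcal/mol: on a next step of this class computed alike it is the allowance that counts: 1.0 kcal/mol around the barrier at B3LYP-D3(BJ)/def2-SVP with the median added, as in eight of ten or more of these steps. Tried on this step: 29.9 kcal/mol expected, 30.2 kcal/mol found at B3LYP-D3(BJ)/def2-TZVP: off by 0.3 kcal/mol, inside the allowance. For steps of this kind the more reliable ωB97M-V/def2-TZVP puts the barrier about 7 kcal/mol higher than B3LYP-D3(BJ)/def2-TZVP does, which would make it about 37 kcal/mol for this step.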